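What sits at the atoms that react? The step as drawn is `[CH:6]#[N+:4][CH2-:7].C[C:3]#[C:9]c1ccc(F)cc1>>C[C:3]1=[C:9](c2ccc(F)cc2)[CH:6]=[N:4][CH2:7]1`.

As drawn, from left to right, this step is a 1,3-dipolar cycloaddition of a nitrile ylide to an alkyne.

The left side holds two molecules. In the ylide, `[CH:6]#[N+:4][CH2-:7]`, C6 carries one hydrogen, N4 carries the formal positive charge, and C7 is a methylene end with the formal negative charge. In the alkyne, `C[C:3]#[C:9]c1ccc(F)cc1`, the two ends are different: C3 bears a methyl group and C9 bears a para-fluorophenyl group.

Which end of the ylide is joined to which end of the alkyne? C6-C9 forms, between the ylide end with one hydrogen and the alkyne carbon with the aryl group. C7-C3 forms, between the methylene end and the alkyne carbon with the methyl group.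

What stands on the right side? It holds one neutral molecule, `C[C:3]1=[C:9](c2ccc(F)cc2)[CH:6]=[N:4][CH2:7]1`, with a five-membered ring of C3, C9, C6, N4 and C7. Both new bonds join carbon to carbon, and no bond is drawn as broken.

What becomes of the triple bonds? C9-C3 drops to a double bond. The carbon-nitrogen triple bond of the ylide is drawn as a double bond on the right, an imine within the ring. The formal charges on N4 and C7 are gone.

The level is B3LYP-D3(BJ)/def2-SVP in the gas phase, for geometries and harmonic frequencies too; throughout this class two molecules become one; the two reaction energies told here are taken between the separate, relaxed molecules of the two sides, as the product side's energy less the reactant side's. This step's reaction energy: -89.1 kcal/mol in electronic energy, -83.0 kcal/mol with zero-point energy; the correction is +6.1 kcal/mol. Every vibration keeps some energy even at absolute zero, its zero-point energy; two molecules end as one, so free motion has turned into further vibrations, and the product side holds more zero-point energy. Class aside, over 22,029 computed steps in which two molecules become one, none larger than 28 non-hydrogen atoms, the median of the corrections is +4.5 kcal/mol and four in five fall between +3.4 kcal/mol and +5.6 kcal/mol; a step of an unknown class can go by this: add 4.5 kcal/mol to its electronic reaction energy, give or take 1.1 kcal/mol. That margin comes from the classes counted, most of them cycloadditions, and holds less often outside them. For the 296 steps counted in this class alone the correction has a median of +5.7 kcal/mol and spans +5.4 kcal/mol to +6.4 kcal/mol in four cases of five; the step told here stands inside that range. With the class known, add 5.7 kcal/mol to a further step's electronic reaction energy to get the one with zero-point energy, with a margin of 0.7 kcal/mol, that range's farthest reach from its median; what the margin covers is the correction's spread, not the error of a reaction energy. For this step the coarser estimate is -84.6 kcal/mol, the computed value -83.0 kcal/mol: 1.6 kcal/mol away, outside the coarser rule's margin of 1.1 kcal/mol. With the class known, -89.1 kcal/mol plus 5.7 kcal/mol comes to -83.4 kcal/mol, which leaves 0.4 kcal/mol to the computed -83.0 kcal/mol, inside the class's margin of 0.7 kcal/mol; here the class's rule comes nearer.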